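In `CC(C)/[CH:3]=[S+:1]/[O-:4].O=C(C(F)(F)F)[CH:8]=[CH2:2]>>CC(C)[C@@H:3]1[S:1][O:4][C@@H:8](C(=O)C(F)(F)F)[CH2:2]1` an isopropyl group sits on C3 of the sulfine, and a ketone carbonyl sits on C8 of the alkene, with a trifluoromethyl group on the carbon of that carbonyl. The step drawn here, read from left to right, is a 1,3-dipolar cycloaddition of a sulfine (a thiocarbonyl oxide) to an alkene. The sulfine `CC(C)/[CH:3]=[S+:1]/[O-:4]` is a chain of three heavy atoms: C3, S1 and O4. C3 carries the isopropyl group and one hydrogen and is double-bonded to S1. S1 is drawn with a formal plus charge. O4, joined to S1 by a single bond, is drawn with a formal minus charge and has no other neighbour. The alkene `O=C(C(F)(F)F)[CH:8]=[CH2:2]` has its double bond between C2 and C8. C2 is a methylene end with two hydrogens. C8 bears one hydrogen and the carbonyl group, so the double bond stands directly next to the ketone. The carbonyl carbon and its oxygen are not reacting atoms, and neither is any atom of the isopropyl or trifluoromethyl groups. Two bonds form: C3-C2 and O4-C8. The carbon end of the sulfine meets the methylene end of the alkene, and the oxygen end of the sulfine meets the carbon that bears the ketone. C3-S1 drops to a single bond. C2-C8 drops to a single bond. At the saddle point the reacting atoms form a ring of five atoms, and the shape there is exo, with the ketone carbonyl s-cis to the reacting C2-C8 double bond. The product `CC(C)[C@H:3]1[CH2:2][C@H:8](C(=O)C(F)(F)F)[O:4][S:1]1` is a neutral five-membered ring with the new bonds C3-C2 and O4-C8; C3 now bears the isopropyl group, and C8 bears the ketone and O4. Counted from the separated molecules: electronic energies, gas phase, geometries from B3LYP-D3(BJ)/def2-SVP throughout. This step's barrier reads 14.4 kcal/mol at M06-2X/def2-TZVP and 15.0 kcal/mol at ωB97M-V/def2-TZVP, a move by +0.6 kcal/mol. Its class, 423 steps computed alike, has a median of +0.3 kcal/mol for that change, with eight of ten from -0.3 kcal/mol to +0.8 kcal/mol: this step lies inside that span. Between M06-2X/def2-TZVP and ωB97M-V/def2-TZVP the class's median move is small, +0.3 kcal/mol: on a next step of this class computed alike it is the allowance that counts: 0.6 kcal/mol around the barrier at M06-2X/def2-TZVP with the median added, as in eight of ten or more of these steps. This step's own sum, 14.7 kcal/mol, misses its barrier at ωB97M-V/def2-TZVP by 0.3 kcal/mol: within the allowance.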